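In the reactant `C[C:5](=[CH2:8])[O:2][CH2:4]/[CH:1]=[CH:3]/CC#N` the oxygen O2 links two unsaturated fragments. On one side stands the carbon C5, which bears a methyl group and the methylene end C8. On the other side O2 is bonded to the methylene carbon C4, and from there the chain runs through C1 to C3, which carries a methylene group with a cyano group at its end. As drawn, the step makes C8-C3 as a new bond, while O2-C4 breaks. C5-O2 rises to a double bond and C8-C5 drops to a single bond. C4-C1 rises to a double bond and C1-C3 drops to a single bond. The result is `C[C:5]([CH2:8][C@H:3](CC#N)[CH:1]=[CH2:4])=[O:2]`, a methyl ketone with a vinyl group on C3. The reacting atoms form a ring of six at the transition state, in a chair shape.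

The forecaster reasoned that the substituents should change the barrier of the parent rearrangement only slightly. The methyl group on C5 was expected to give some stabilisation to the carbonyl group that develops. The forecaster thought that the cyano group acts on C3 only by induction, and that it would add only marginally to the barrier. With no accelerating group at the allylic positions, the barrier should be an ordinary one for an aliphatic allyl vinyl ether. For the reaction energy, the forecaster argued that the new carbonyl double bond would make the step strongly favourable. It reasoned that exchanging an internal alkene for a terminal one should cost a little.

A convention comes before any energy: barriers are counted from the reactant at its lowest located minimum; unless something else is named they are given in electronic energy, in the gas phase, at ωB97M-V/def2-TZVP//B3LYP-D3(BJ)/def2-SVP. Under it the saddle point stands for a 32.4 kcal/mol barrier in electronic energy above the reactant at its lowest located minimum at ωB97M-V/def2-TZVP//B3LYP-D3(BJ)/def2-SVP in the gas phase. The blind forecast of 28.5 kcal/mol for the barrier in electronic energy above the reactant at its lowest located minimum at ωB97M-V/def2-TZVP//B3LYP-D3(BJ)/def2-SVP in the gas phase lies 3.9 kcal/mol under the calculated value. For the balance between the two sides, the blind forecast of -18.0 kcal/mol for the reaction energy in electronic energy between the separate, relaxed molecules of the two sides at ωB97M-V/def2-TZVP//B3LYP-D3(BJ)/def2-SVP in the gas phase lies 3.5 kcal/mol over the calculated value.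

The same saddle point can be quoted in other kinds of energy. With the vibrational ground level included, going from electronic energy to electronic energy with zero-point energy at B3LYP-D3(BJ)/def2-SVP in the gas phase lowers the barrier, counted from the reactant at its lowest located minimum, by 1.3 kcal/mol. Going from electronic energy to enthalpy at B3LYP-D3(BJ)/def2-SVP in the gas phase lowers the barrier, counted from the reactant at its lowest located minimum, by 1.7 kcal/mol. The free energy of activation is the difference in free energy between the transition state and the reactant, and it is the quantity that enters the rate constant. The harmonic treatment yields a 32.5 kcal/mol barrier in free energy (harmonic, 1 M) above the reactant at its lowest located minimum at ωB97M-V/def2-TZVP//B3LYP-D3(BJ)/def2-SVP in the gas phase. With the other treatment of the low modes the calculation has a 31.9 kcal/mol barrier in free energy (low modes after Grimme, 1 M) above the reactant at its lowest located minimum at ωB97M-V/def2-TZVP//B3LYP-D3(BJ)/def2-SVP in the gas phase.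

The level of theory remains to be varied: keeping the structures of the saddle point and of the minima on both sides as B3LYP-D3(BJ)/def2-SVP gave them, the barrier in electronic energy above the reactant at its lowest located minimum in the gas phase is 27.5 kcal/mol at B3LYP-D3(BJ)/def2-SVP, 30.2 kcal/mol at B3LYP/6-31G(d), 32.5 kcal/mol at M06-2X/6-31G(d), 30.2 kcal/mol at PBE0-D3(BJ)/def2-SVP and 32.4 kcal/mol at ωB97M-V/def2-TZVP.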